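`C/[CH:7]=[CH:5]/[CH:2]=[CH2:6].O=[N+]([O-])[C:3]#[C:9]C(F)(F)F>>C[C@@H:7]1[CH:5]=[CH:2][CH2:6][C:3]([N+](=O)[O-])=[C:9]1C(F)(F)F`

`CO/[CH:7]=[CH:5]/[CH:2]=[CH2:6].O=[N+]([O-])[C:3]#[C:9]C(F)(F)F>>CO[C@H:7]1[CH:5]=[CH:2][CH2:6][C:3]([N+](=O)[O-])=[C:9]1C(F)(F)F`

Each of the two reactions drawn here, read from left to right, is a Diels-Alder reaction with an alkyne as the dienophile.

Same in both reactions: the alkyne partner and the four-carbon diene chain. The alkyne is a carbon-carbon triple bond, C3-C9, with a nitro group on C3 and a trifluoromethyl group on C9. The diene chain runs C6, C2, C5, C7. C6 is a methylene end, C6-C2 and C5-C7 are the two double bonds, and C2-C5 is the single bond between them.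

Bond changes, the same for the methyl member and the methoxy member: two new bonds form, C6-C3 and C7-C9, each joining a diene end to an alkyne carbon. No bond breaks. C6-C2 drops to a single bond, C5-C7 drops to a single bond, and C2-C5 rises to a double bond. C3-C9 goes from triple to double.

The one change sits directly on C7, an atom that gains a bond: the methyl member has a methyl group there, and the methoxy member has a methoxy group, joined to C7 through its oxygen.

Each product is a six-membered carbon ring, in the order C7, C5, C2, C6, C3, C9, with double bonds at C2-C5 and C3-C9 and a ring methylene at C6. The nitro group remains on C3 and the trifluoromethyl group on C9. C7 is a stereocentre bearing the varied group.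

The two barriers have the same kind of zero: the separated molecules; electronic energy and the gas phase apply to every barrier here; no structure is optimised anew for either level: the geometries are those of B3LYP-D3(BJ)/def2-SVP; no lower barrier is named where the two lie within 1.0 kcal/mol.

At M06-2X/def2-TZVP the calculation gives 8.1 kcal/mol for the methyl member and 6.4 kcal/mol for the methoxy member; the gap is 1.7 kcal/mol, and the lower barrier is the methoxy member's.

At ωB97M-V/def2-TZVP one finds a barrier of 8.5 kcal/mol for the methyl member and of 6.7 kcal/mol for the methoxy member: the methoxy member has the lower barrier, by 1.8 kcal/mol.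

The barriers move by +0.4 kcal/mol for the methyl member and by +0.3 kcal/mol for the methoxy member between M06-2X/def2-TZVP and ωB97M-V/def2-TZVP: the gap (the methoxy member's barrier less the methyl member's) goes from -1.7 kcal/mol to -1.8 kcal/mol and so moves by 0.1 kcal/mol.

With 248 pairs of 278 reactions of this class counted, the same change of level moves a barrier by 0.4 kcal/mol in the median and a pair's gap by 0.2 kcal/mol, sizes without sign; eight of ten gaps move by 0.4 kcal/mol or less; taken over the 150 pairs whose gap is called at M06-2X/def2-TZVP: the same order at ωB97M-V/def2-TZVP in 142, the other order in none, too close to call in 8; the class's count takes in this pair too.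

For a further pair of this class, the gap at M06-2X/def2-TZVP stands for the gap at ωB97M-V/def2-TZVP, give or take 0.4 kcal/mol in eight cases of ten; a barrier by itself moves by 0.4 kcal/mol in the median, at least twice as far as a gap (0.2 kcal/mol); how true either level is lies outside these numbers.

Here the gap moves by 0.1 kcal/mol, which is within the allowance of 0.4 kcal/mol; and the order stands: the lower barrier is the methoxy member's at M06-2X/def2-TZVP and at ωB97M-V/def2-TZVP.

How often such an estimate holds was counted on some computed cases of the class; for further cases it may hold less often.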